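What could the forecaster see? The structures, the bonds that change, the level, the medium and what was asked. What could it not see? Any number from the calculation. I start from the same place, with the step as drawn: `C[c:5]1[n:1][n:4][cH:3][n:6][n:11]1.c1cncc([C:10]#[CH:2])c1>>C[C@@:5]12[N:1]=[N:4][C@@H:3]([N:6]=[N:11]1)[C:10](c1cccnc1)=[CH:2]2`. The step drawn here, read from left to right, is a Diels-Alder reaction of an azine with an alkyne. Partner A is `C[c:5]1[n:1][n:4][cH:3][n:6][n:11]1`, which bears N1, C3, N4, C5, N6 and N11, and partner B is `[CH:2]#[C:10]c1cccnc1`, which bears C2 and C10.

I read the atoms before anything else. Partner A is a six-membered ring of four nitrogens and two carbons. C3 and C5 are the two carbons, and two nitrogens separate them on each side. C5 carries the methyl group. C3 carries a hydrogen. Partner B has a triple bond between C2 and C10. C10 carries the pyridyl ring, and C2 is the terminal carbon. Two bonds form, C5-C2 and C3-C10. The triple bond is drawn double in the product. N1-N4 and N11-N6 are drawn double there too. C5-N1, C5-N11, N6-C3 and N4-C3 each drop to a single bond. All four nitrogens stay in the product. That is what the drawing gives me, and I commit to it.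

Now the forecast, as it ran. The forecaster reasoned that C3 would be the more electrophilic and more exposed carbon, since it bore only hydrogen. It thought the methyl group on C5 would donate electron density and take up room. It thought the pyridyl ring on C10 would share the charge building on the alkyne. It expected C3-C10 to run ahead and C5-C2 to lag. It reasoned that the terminal carbon C2 would be small and that the lag would stay moderate. For the barrier, the forecaster argued that an alkyne would be a stiff partner and that the pyridyl ring would withdraw density from it. It expected the methyl group to slow the step slightly. It guessed a single figure for the barrier, counted from the encounter complex. It pictured the forming bonds short of formed but well inside van der Waals contact. It concluded that the transition state would be central.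

I leave the forecast there and go to the calculation. I check the lengths, then the position on the path, then the barrier.

Is there an intermediate on the way? The path has a single stage. The saddle point carries a single imaginary frequency of 479i cm-1. C5-C2 makes up 60% of the stretching of the two forming bonds in the imaginary mode, and C3-C10 makes up 40% of the stretching of the two forming bonds in the imaginary mode.

I begin with the bond at the methyl-bearing carbon. The computed structures have C5-C2 measuring 1.49 Å at the product end of the path and C5-C2 measuring 2.08 Å at the transition state. The forecast of 2.35 Å for C5-C2 turned out 0.27 Å too long.

Now the bond at C3. Here I find C3-C10 measuring 1.50 Å at the product end of the path and C3-C10 measuring 2.27 Å at the transition state. The forecast of 2.20 Å for C3-C10 turned out 0.07 Å too short, which counts as a hit.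

Lengths are done, and I turn to the bonding itself. The charges are IAO charges and the bond orders are of Wiberg's kind, in the IAO basis, at B3LYP-D3(BJ)/def2-SVP. I look at the old ring. Its nitrogen pairs show a bond order of 1.60 for N11-N6 at the transition state and a bond order of 1.59 for N1-N4. Around C5 I read a bond order of 1.21 for C5-N11 and a bond order of 1.21 for C5-N1. Around C3 I read a bond order of 1.27 for N6-C3 and a bond order of 1.28 for N4-C3. The alkyne carbons have a bond order of 2.42 for C2-C10.

Then the new bonds. The bond order of C5-C2 at the transition state, 0.37, is larger than that of C3-C10, 0.27. The pair has a synchronicity of 0.85 at the transition state. C5-C2 stands at 36% of its change in bond order at the transition state, and C3-C10 stands at 27% of its change in bond order. The forecast that C3-C10 would run ahead does not hold: C5-C2 leads. On average the two forming bonds stand at 31% of their change in bond order. The blind forecast that the transition state would be central does not hold: the saddle point is early.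

Energies remain. Unless the sentence names something else, read every energy as electronic energy with zero-point energy at ωB97M-V/def2-TZVP on geometries from B3LYP-D3(BJ)/def2-SVP in the gas phase and every barrier as measured from the complex of the two partners.

I take the frontier orbitals of the partners. The gap from the HOMO of partner B to the LUMO of partner A at B3LYP-D3(BJ)/def2-SVP, 3.9 eV, is smaller than the gap from the HOMO of partner A to the LUMO of partner B at B3LYP-D3(BJ)/def2-SVP, 5.0 eV. And the charge on each partner? Partner A has taken up 0.08 e of charge at the transition state, and partner B has given up 0.08 e of charge at the transition state.

What separates the two ends of the path? The step has a reaction energy that comes to -30.8 kcal/mol in electronic energy with zero-point energy between the minima at the two ends of the path at ωB97M-V/def2-TZVP//B3LYP-D3(BJ)/def2-SVP in the gas phase.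

What does it cost to bring each partner to its saddle-point shape? The electronic distortion energy of partner A at B3LYP-D3(BJ)/def2-SVP in the gas phase, 19.4 kcal/mol, is larger than that of partner B, 11.3 kcal/mol. The 19.4 kcal/mol of electronic energy to distort partner A, the 11.3 kcal/mol of electronic energy to distort partner B and the electronic interaction energy of -16.4 kcal/mol between them add up to the barrier of 14.3 kcal/mol in electronic energy above the separated molecules at B3LYP-D3(BJ)/def2-SVP in the gas phase.

One height is left, the one I set out to reach. The calculation arrives at a barrier of 24.3 kcal/mol in electronic energy with zero-point energy above the complex of the two partners at ωB97M-V/def2-TZVP//B3LYP-D3(BJ)/def2-SVP in the gas phase. The blind forecast of 22.0 kcal/mol for the barrier in electronic energy with zero-point energy above the complex of the two partners at ωB97M-V/def2-TZVP//B3LYP-D3(BJ)/def2-SVP in the gas phase turned out 2.3 kcal/mol too low.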